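What exactly changes between the two sides of this step, atom by atom?

Let us begin with the groups at the reacting atoms, and here is the drawing: `FC(F)(F)c1ccc([N:5]=[N+:2]=[N-:9])cc1.COC(=O)[CH:6]=[CH2:8]>>COC(=O)[C@@H:6]1[N:5](c2ccc(C(F)(F)F)cc2)[N:2]=[N:9][CH2:8]1`.

The step drawn here, read from left to right, is a 1,3-dipolar cycloaddition of an azide to an alkene.

On the left stands an aryl azide, a chain of three nitrogens, N5, N2 and N9. N5 carries a benzene ring, and the trifluoromethyl group sits on that ring at the position opposite N5. N2 bears the formal positive charge, and N9, the open end of the chain, bears the formal negative charge. The partner is the methyl ester of acrylic acid, whose double bond runs between C6 and C8. C6 carries the ester group and one hydrogen, while C8 is a methylene end with two hydrogens.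

On the right stands one neutral molecule built around a ring of five atoms: N5, N2, N9, C8 and C6. Two bonds are new. N5-C6 forms, joining the aryl-bearing nitrogen to the ester-bearing carbon, and N9-C8 forms, joining the open end of the nitrogen chain to the methylene end. N5-N2 drops to a single bond, and C6-C8 drops to a single bond as well. The one double bond of the ring lies between N2 and N9, and the product carries no formal charges. With four different neighbours, C6 is a stereocentre in the product, drawn as one configuration.

The comparison is of electronic energies in the gas phase; reaction energies are differences between the separate, relaxed molecules of the two sides; the geometries come from B3LYP-D3(BJ)/def2-SVP and stay the same at both levels.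

The reaction energy of this step is -26.9 kcal/mol at B3LYP-D3(BJ)/def2-SVP, -20.1 kcal/mol at B3LYP-D3(BJ)/def2-TZVP: a shift of +6.8 kcal/mol.

In this class, with 636 steps counted, the same change of level shifts the reaction energy by +6.8 kcal/mol in the median, by +6.1 kcal/mol to +8.1 kcal/mol in eight of ten; this step is among those counted and lies inside that span.

With a further step of this class in hand, the class's rule gives its reaction energy at B3LYP-D3(BJ)/def2-TZVP as the one at B3LYP-D3(BJ)/def2-SVP plus 6.8 kcal/mol, give or take 1.3 kcal/mol, that span's farthest reach from its median; the margin tells how well the one level can stand in for the other in this class, not how accurate either is.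

Worked on this step, -26.9 kcal/mol plus 6.8 kcal/mol makes -20.1 kcal/mol: the value at B3LYP-D3(BJ)/def2-TZVP, to the tenth.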